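What does each molecule bring to this step, and which atoms end up bonded to which?

Start from the drawing, with the reacting atoms labelled: `[CH:9]#[N+:7][CH2-:8].O=[N+]([O-])c1cccc([C:5]#[CH:3])c1>>O=[N+]([O-])c1cccc([C:5]2=[CH:3][CH2:8][N:7]=[CH:9]2)c1`.

As drawn, from left to right, this step is a 1,3-dipolar cycloaddition of a nitrile ylide to an alkyne.

Take the alkyne. C5 carries a phenyl ring, and that ring bears a nitro group meta to C5. C3, the other alkyne carbon, carries one hydrogen. Now the ylide, a chain of three heavy atoms. C9 sits at one end, carries one hydrogen and is triply bonded to N7. N7 stands in the middle, carries the formal positive charge and is singly bonded to C8. C8 is the methylene end and carries the formal negative charge.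

Two bonds form, C9-C5 and C8-C3, one at each end of the ylide. The product holds a five-membered ring. The triple bond C5-C3 is a double bond in the product. The triple bond between N7 and C9 is a double bond there as well. N7 and C8 carry no formal charge in the product. C5 has three neighbours in the product: C3, C9 and the phenyl ring. C3 has C5, C8 and its hydrogen.

All barriers rest on electronic energies from B3LYP-D3(BJ)/def2-SVP; barriers are heights above the separated molecules; the geometries are those optimised in the gas phase, and a solvent model enters by single-point energies on them.

In the gas phase this step's barrier is 5.5 kcal/mol; in a conductor-like polarizable continuum model of toluene it is 6.5 kcal/mol: a change of +1.0 kcal/mol.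

Across the 305 steps counted in this class, the median of the shifts is +1.0 kcal/mol, and +0.6 kcal/mol to +1.4 kcal/mol is the span of eight in ten; this step belongs to those counted and lies within that span.

Should a further step of the class come up, the estimate of the barrier in the conductor-like model of toluene is the value in the gas phase plus 1.0 kcal/mol; that estimate has a margin of 0.4 kcal/mol, the span's greatest distance from the median; that margin is on the change of medium alone.

For the step at hand, 5.5 kcal/mol plus 1.0 kcal/mol gives 6.5 kcal/mol, the very value computed in the conductor-like model of toluene, to the tenth; without the 1.0 kcal/mol of the rule the gap is 1.0 kcal/mol.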